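Start with the drawing: `C[N+:3](=[CH2:5])[N-:1]C(=O)C(F)(F)F.CC[C:6](C)=[CH2:2]>>CC[C@:6]1(C)[CH2:5][N:3](C)[N:1](C(=O)C(F)(F)F)[CH2:2]1`. N1 carries the negative charge and a trifluoroacetyl group. Its neighbour N3 carries the positive charge and a methyl group, and it is double-bonded to the methylene end C5. On the alkene, C2 is a plain methylene end, while C6 bears a methyl and an ethyl group. C5-C6 and N1-C2 form as new bonds. C5-N3 drops to a single bond, and so does C6-C2. The product is a five-membered ring.

As drawn, from left to right, this step is a 1,3-dipolar cycloaddition of an azomethine imine to an alkene.

The forecaster reasoned that the trifluoroacetyl group would pull electron density from the dipole and make it a poorer donor toward a simple alkyl alkene. It reasoned that an alkene with only alkyl groups would leave neither partner strongly polarized toward the other. The forecaster thought that building a quaternary carbon at C6 would add a further cost at the transition state. For the overall energy change, the forecaster reasoned that two new sigma bonds traded for the alkene pi bond and the pi system of the dipole would make the step strongly downhill. It reasoned that giving up the acyl-stabilized dipole and creating the quaternary centre would trim that gain.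

Now for the numbers. What follows is electronic energy at ωB97M-V/def2-TZVP on geometries from B3LYP-D3(BJ)/def2-SVP in the gas phase, with each barrier counted from the separated molecules, wherever nothing else is named.

The calculation gives this step a barrier of 14.9 kcal/mol above the separated molecules, in electronic energy at ωB97M-V/def2-TZVP//B3LYP-D3(BJ)/def2-SVP in the gas phase. The blind forecast of 19.0 kcal/mol for the barrier in electronic energy above the separated molecules at ωB97M-V/def2-TZVP//B3LYP-D3(BJ)/def2-SVP in the gas phase proved 4.1 kcal/mol too high.

A synthetic chemist cares about what that figure turns into once the molecules are allowed to vibrate and move. Adding zero-point energy brings a barrier of 16.2 kcal/mol above the separated molecules, in electronic energy with zero-point energy at ωB97M-V/def2-TZVP//B3LYP-D3(BJ)/def2-SVP in the gas phase. Enthalpy then gives a barrier of 15.7 kcal/mol above the separated molecules, in enthalpy at ωB97M-V/def2-TZVP//B3LYP-D3(BJ)/def2-SVP in the gas phase. The next kind of energy is the one that matters for a reaction in a flask, and here the computed saddle point stands at a barrier of 30.1 kcal/mol above the separated molecules, in free energy (harmonic, 1 atm) at ωB97M-V/def2-TZVP//B3LYP-D3(BJ)/def2-SVP in the gas phase. The barrier, counted from the separated molecules, rises by 15.2 kcal/mol when free energy (harmonic, 1 atm) takes the place of electronic energy at B3LYP-D3(BJ)/def2-SVP in the gas phase. Treating the low modes after Grimme yields a barrier of 30.4 kcal/mol above the separated molecules, in free energy (low modes after Grimme, 1 atm) at ωB97M-V/def2-TZVP//B3LYP-D3(BJ)/def2-SVP in the gas phase.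

The standard state of a free energy for dissolved molecules is a concentration of a mole per litre. On that footing the saddle point sits at a barrier of 28.2 kcal/mol above the separated molecules, in free energy (harmonic, 1 M) at ωB97M-V/def2-TZVP//B3LYP-D3(BJ)/def2-SVP in the gas phase. With the low-mode treatment on the same footing, the figure is a barrier of 28.5 kcal/mol above the separated molecules, in free energy (low modes after Grimme, 1 M) at ωB97M-V/def2-TZVP//B3LYP-D3(BJ)/def2-SVP in the gas phase.

That leaves the place where the step ends up. The path shows a -35.6 kcal/mol reaction energy between the minima at the two ends of the path, in electronic energy at B3LYP-D3(BJ)/def2-SVP in the gas phase. The same path also shows a -39.2 kcal/mol reaction energy between the minima at the two ends of the path, in electronic energy at ωB97M-V/def2-TZVP//B3LYP-D3(BJ)/def2-SVP in the gas phase. The two sides show a -43.8 kcal/mol reaction energy between the separate, relaxed molecules of the two sides, in electronic energy at ωB97M-V/def2-TZVP//B3LYP-D3(BJ)/def2-SVP in the gas phase. The blind forecast of -34.0 kcal/mol for the reaction energy in electronic energy between the separate, relaxed molecules of the two sides at ωB97M-V/def2-TZVP//B3LYP-D3(BJ)/def2-SVP in the gas phase proved 9.8 kcal/mol too high.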